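Exam question: which bonds have to be made and broken in `C1CC1[N+:1](=[CH2:3])[O-:2].FC(F)(F)[N:4]=[CH2:6]>>FC(F)(F)[N:4]1[CH2:3][N:1](C2CC2)[O:2][CH2:6]1`, what stands at the reacting atoms, and where does this step lie within its class?

As drawn, from left to right, this step is a 1,3-dipolar cycloaddition of a nitrone to an imine.

C3-N4 and O2-C6 are the two new bonds, and each joins an atom of the nitrone to an atom of the imine. No bond is lost outright: C3-N1 drops to a single bond, and N4-C6 drops to a single bond. The nitrone on the left has a chain of three reacting atoms: C3, a methylene end, is double-bonded to N1, which carries the positive formal charge, and N1 is bonded to O2, which carries the negative formal charge. N1 also bears a cyclopropyl ring of three carbons. In the imine, N4 is double-bonded to C6, a second methylene end, and N4 bears the trifluoromethyl group. The product side holds one neutral molecule, a saturated five-membered ring with the sequence N4, C3, N1, O2, C6. Both formal charges are gone. In this ring C3 has two nitrogen neighbours, and C6 has one nitrogen neighbour and one oxygen neighbour.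

Reaction energies are differences between the separate, relaxed molecules of the two sides; one set of geometries, optimised at B3LYP-D3(BJ)/def2-SVP, serves both levels; electronic energies in the gas phase are used throughout. At B3LYP/def2-SVP this step's reaction energy is -23.2 kcal/mol; at B3LYP-D3(BJ)/def2-SVP it is -29.0 kcal/mol: the reaction energy shifts by -5.8 kcal/mol. Within the class, over 73 counted steps, the median shift is -7.5 kcal/mol and eight of ten fall between -8.5 kcal/mol and -6.2 kcal/mol; this step is among those counted and lies over that span. As to a further step of the class, the estimate of the reaction energy at B3LYP-D3(BJ)/def2-SVP is the value at B3LYP/def2-SVP less 7.5 kcal/mol, allowing 1.3 kcal/mol (how far that span reaches from its median); it is the shift's spread that the margin measures: how near either level comes to the true value is another matter. Worked on this step, -23.2 kcal/mol less 7.5 kcal/mol makes -30.7 kcal/mol; the value computed at B3LYP-D3(BJ)/def2-SVP is -29.0 kcal/mol; the two values lie 1.7 kcal/mol apart, outside the margin.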